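The trifluoromethyl member: `C[N:1]1[C:7](=[O:2])[C:10](=O)[CH:4]=[C:3]1C(F)(F)F>>C/[N:1]=[C:3](\C(F)(F)F)[CH:4]=[C:10]=O.[C-:7]#[O+:2]`. The 4-chlorophenyl member: `C[N:1]1[C:7](=[O:2])[C:10](=[O:5])[CH:4]=[C:3]1c1ccc(Cl)cc1>>C/[N:1]=[C:3](\c1ccc(Cl)cc1)[CH:4]=[C:10]=[O:5].[C-:7]#[O+:2]`. One class holds both reactions shown: taken from left to right as drawn, either one is a loss of carbon monoxide from a pyrrole-2,3-dione to an imidoylketene.

What stays the same in both reactions is the frame of atoms that react. Each left-hand side is one molecule, built on a five-membered ring. That ring links N1 to C7, C7 to C10, C10 to C4, C4 to C3 and C3 back to N1; C7 carries O2 as a carbonyl oxygen, and C10 carries a carbonyl oxygen of its own. Each right-hand side is two molecules: carbon monoxide, made up of C7 and O2, and an open chain that links N1 to C3, C3 to C4 and C4 to C10, with the ketene oxygen on C10.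

Two bonds break, N1-C7 and C7-C10. N1-C3 rises to a double bond. C10-C4 rises to a double bond, and C4-C3 drops to a single bond. C7-O2, drawn double on the left-hand side, is drawn triple on the right-hand side.

The one group that is changed sits on C3: the trifluoromethyl group in the trifluoromethyl member, the 4-chlorophenyl group in the 4-chlorophenyl member. On the left-hand side it stands on a ring carbon, on the right-hand side on the carbon of the N1-C3 double bond. On each side its atom is thus one whose bonds change, and that atom is bonded to N1, an end of the N1-C7 bond that breaks.

The reaction energies compared come from the single level B3LYP-D3(BJ)/def2-SVP, for the gas phase; a reaction energy is, for both members, the difference between the separate, relaxed molecules of the two sides, left-hand side subtracted from right-hand side; two reaction energies within 1.0 kcal/mol of each other are too close to call; otherwise the more negative one is named as the lower; structures are not part of the comparison: reactants and products are those of B3LYP-D3(BJ)/def2-SVP, and so are the harmonic frequencies; a molecule's zero-point-corrected energy takes in, beside the electronic energy, the energy that its harmonic vibrations keep at absolute zero.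

The trifluoromethyl member has a reaction energy of 38.6 kcal/mol in electronic energy, the 4-chlorophenyl member one of 41.6 kcal/mol: a difference of 3.0 kcal/mol, and the trifluoromethyl member lies lower.

In the zero-point-corrected energy, 33.7 kcal/mol is computed as the reaction energy of the trifluoromethyl member, 36.4 kcal/mol as that of the 4-chlorophenyl member; the trifluoromethyl member's reaction energy is the lower of the two, by 2.7 kcal/mol.

Run the 4-chlorophenyl member's reaction forwards and the trifluoromethyl member's backwards, on paper: the energy of that exchange is the 4-chlorophenyl member's reaction energy less the trifluoromethyl member's.

The step from electronic energy to the zero-point-corrected energy changes the reaction energy of the trifluoromethyl member by -4.9 kcal/mol and that of the 4-chlorophenyl member by -5.2 kcal/mol; the difference was +3.0 kcal/mol and becomes +2.7 kcal/mol: a change of 0.3 kcal/mol.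

In this class, where 202 pairs of 139 reactions are counted, the median sizes are 4.8 kcal/mol for the shift of a reaction energy and 0.1 kcal/mol for the change of a difference; in eight pairs out of ten the change stays at 0.2 kcal/mol or less; a lower member can be named in electronic energy in 150 pairs: in the zero-point-corrected energy the same member is lower in 149, the other in none, and the call is too close in 1; this pair was itself counted.

For a pair of the class that was not counted, no correction is applied: the difference in electronic energy is taken over in the zero-point-corrected energy, and eight times out of ten that misses by 0.2 kcal/mol or less; of the 150 ranked pairs the ranking survives in 149; one reaction energy alone shifts by 4.8 kcal/mol in the median, at least double the 0.1 kcal/mol of a difference; the 0.2 kcal/mol reflects how the differences scatter, not how accurate the harmonic treatment is.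

Held against that rule, this pair's difference changes by 0.3 kcal/mol, outside the rule's 0.2 kcal/mol; the trifluoromethyl member stays the lower member, in electronic energy and in the zero-point-corrected energy.

How often such an estimate holds was counted on some computed cases of the class; for further cases it may hold less often.

On the same geometries the more reliable ωB97M-V/def2-TZVP gives electronic reaction energies of +28.5 kcal/mol for the trifluoromethyl member and +30.6 kcal/mol for the 4-chlorophenyl member.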